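`C1CC1[NH2+:9][BH3-:4].C/[N:1]=[CH:3]/CC(F)(F)F`

The bonds to be made and broken, H9-N1, H4-C3, H9-N9 and B4-H4, are named by the atom labels of the reaction `C1CC1[NH2+:9][BH3-:4].C/[N:1]=[CH:3]/CC(F)(F)F>>C1CC1[NH:9][BH2:4].C[NH:1][CH2:3]CC(F)(F)F`. The step drawn here, read from left to right, is a transfer of two hydrogens from an amine borane to an imine. The amine borane carries a cyclopropyl group on N9, which also bears H9 and one further hydrogen and is bonded to B4. N9 has a formal positive charge, and B4, which bears H4 and two further hydrogens, has a formal negative charge. The imine has a methyl group on N1 and, on C3, one hydrogen and a methylene group that carries the trifluoromethyl group. H9 passes from N9 to N1, so H9-N9 breaks and H9-N1 forms. H4 passes from B4 to C3, so B4-H4 breaks and H4-C3 forms, and C3-N1 drops to a single bond. The products are the amine `C[NH:1][CH2:3]CC(F)(F)F`, in which N1 now bears a hydrogen and C3 bears two, and `[BH2:4][NH:9]C1CC1`, in which N9 bears one hydrogen, B4 bears two, and neither atom has a formal charge. Both barriers count from the separated molecules, at B3LYP-D3(BJ)/def2-SVP in the gas phase, with geometries and harmonic frequencies of that level; in this class two molecules meet at the saddle point. A barrier with zero-point energy is the electronic barrier plus the change in the energy that vibrations retain at absolute zero. On this step a correction of -1.7 kcal/mol links the electronic barrier, 5.1 kcal/mol, to the barrier with zero-point energy, 3.4 kcal/mol. In the 113 steps counted for this class the median correction is -1.4 kcal/mol, four in five from -1.9 kcal/mol to -0.8 kcal/mol; this step's correction lies inside that range. The electronic barrier of a further step, lowered by 1.4 kcal/mol, estimates the barrier with zero-point energy; the margin, 0.6 kcal/mol, was enough for at least four in five counted steps. Checked on this step itself: 3.7 kcal/mol from the rule, 3.4 kcal/mol from the calculation, a distance of 0.3 kcal/mol, inside the margin. This step's electronic barrier is better taken from ωB97M-V/def2-TZVP, which on the same geometries gives 13.7 kcal/mol.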